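`[CH2:8]=[S+:6][O-:5].O=[N+]([O-])c1ccc([C:2]#[CH:7])cc1`

Two bonds are there to be made, C8-C7 and O5-C2, and you find both by reading the labels across this arrow: `[CH2:8]=[S+:6][O-:5].O=[N+]([O-])c1ccc([C:2]#[CH:7])cc1>>O=[N+]([O-])c1ccc([C:2]2=[CH:7][CH2:8][S:6][O:5]2)cc1`. The step drawn here, read from left to right, is a 1,3-dipolar cycloaddition of a sulfine (a thiocarbonyl oxide) to an alkyne. What stands on the left? One molecule is the sulfine: its methylene carbon C8, holding two hydrogens, is double-bonded to S6, which carries a formal positive charge, and the formal negative charge sits on O5. The other is the alkyne. Its terminal carbon C7 holds one hydrogen, and its inner carbon C2 holds a benzene ring with a nitro group para to the alkyne. And on the right? One molecule stands there, with a ring of five atoms. Which end of the sulfine joins which end of the alkyne? C8-C7 is the new bond from the methylene carbon to the terminal alkyne carbon, and O5-C2 is the new bond from the oxygen to the carbon bearing the benzene ring. What becomes of the formal charges? On the right, S6 and O5 are both formally neutral. And what is broken? No pair of atoms bonded on the left comes apart; C8-S6 drops to a single bond, and C7-C2, a triple bond on the left, is a double bond in the ring. The class is one in which two molecules become one; each reaction energy is the difference between the separate, relaxed molecules of the two sides: what the product side has, less what the reactant side has; everything here is at B3LYP-D3(BJ)/def2-SVP in the gas phase, the geometries and harmonic frequencies too. This step's reaction energy is -66.7 kcal/mol in electronic energy and -62.0 kcal/mol with zero-point energy: a correction of +4.7 kcal/mol. Zero-point energy is what vibrations hold even at absolute zero; where two molecules join, part of their translation and rotation turns into new vibrations, which add to the product side's zero-point energy. Whatever the class, over 22,029 computed steps in which two molecules become one, the largest with 28 non-hydrogen atoms, the corrections have their median at +4.5 kcal/mol; +3.4 kcal/mol to +5.6 kcal/mol holds four in five; for a step whose class is not counted, that gives: electronic reaction energy plus 4.5 kcal/mol, margin 1.1 kcal/mol. That margin comes from the classes counted, most of them cycloadditions, and holds less often outside them. Within the class, over 679 counted steps, the correction has its median at +4.3 kcal/mol; +3.8 kcal/mol to +4.8 kcal/mol holds four of five; this step's own correction lies inside that range. The finer rule puts the reaction energy with zero-point energy of a further step of the class at its electronic reaction energy plus 4.3 kcal/mol, margin 0.5 kcal/mol, that range's farthest reach from its median; what the margin covers is the correction's spread, not the error of a reaction energy. On this step the coarser rule gives -62.2 kcal/mol against -62.0 kcal/mol computed: 0.2 kcal/mol apart, inside the coarser rule's margin of 1.1 kcal/mol. The class's rule on this step: -66.7 kcal/mol plus 4.3 kcal/mol gives -62.4 kcal/mol, 0.4 kcal/mol from the computed -62.0 kcal/mol, inside the class's margin of 0.5 kcal/mol; here the coarser rule comes nearer. Oxidised sulfur needs a larger basis than def2-SVP. On the same geometries the more reliable ωB97M-V/def2-TZVP gives this step an electronic reaction energy of -53.3 kcal/mol.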